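`COC(=O)[C:5]1=[CH:2]C[CH:1]=[CH:4]1.FC(F)(F)[CH:8]=[O:9]`

We start with the ring of six atoms in which the bonds change at the transition state: C1, C4, C5 and C2 from the diene, C8 and O9 from the aldehyde `O=CC(F)(F)F`. The whole step on the board is `COC(=O)[C:5]1=[CH:2]C[CH:1]=[CH:4]1.FC(F)(F)[CH:8]=[O:9]>>COC(=O)[C:5]1=[CH:4][C@@H:1]2C[C@H:2]1[C@@H:8](C(F)(F)F)[O:9]2`. Two bonds form, C2-C8 and C1-O9. C5-C4 rises to a double bond, while C2-C5, C4-C1 and C8-O9 each drop to a single bond.

Now the one change. The group on C5 is methoxycarbonyl in the diene `COC(=O)[C:5]1=[CH:2]C[CH:1]=[CH:4]1` and methyl in the diene `C[C:5]1=[CH:2]C[CH:1]=[CH:4]1`. C5 takes on no new partner atom, but it is bonded to C2, where one of the new bonds forms, and it stands in the ring of reacting atoms itself. C1 is further off, joined to C5 through C4.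

What does exchanging one group for the other do to the barrier? What happens to each new bond at the saddle point? And where does each reaction end?

We begin with the energies, and what follows is electronic energy at ωB97M-V/def2-TZVP on geometries from B3LYP-D3(BJ)/def2-SVP in the gas phase wherever nothing else is named, with each barrier counted from the separated molecules. Each member's transition state is the exo one; the endo paths are not compared here. From the methyl member to the methoxycarbonyl member the barrier in electronic energy above the separated molecules at ωB97M-V/def2-TZVP//B3LYP-D3(BJ)/def2-SVP in the gas phase goes up by 3.8 kcal/mol, from 10.3 kcal/mol to 14.1 kcal/mol.

Now we look inside the two transition states. By bond order is meant the Wiberg bond order in the IAO basis, by charge the IAO charge, at B3LYP-D3(BJ)/def2-SVP. The bond at C2 stands beside the group, so we take it up at once, along with the charges on the atoms at the other positions. The two members are about the same in the C2-C8 distance, the charge on C1 and the charge on C8, all at the transition state.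

Then we cross the ring to the other new bond. How long is C1-O9 in each structure? C1-O9 at the transition state of the methoxycarbonyl member, 2.20 Å, is shorter than that bond at the transition state of the methyl member, 2.25 Å.

Which of the two new bonds has come further in each member? At the transition state of the methyl member, C1-O9 is less advanced than C2-C8, and C2-C8 is further along than C1-O9 at the transition state of the methoxycarbonyl member.

Where on the path does each saddle point stand? The transition state of the methyl member is early, and the transition state of the methoxycarbonyl member is central.

What about the charge on the two atoms that differ, C2 beside the group and O9 across the ring? The charge on C2 at the transition state of the methoxycarbonyl member, -0.12 e, is more positive than that at the transition state of the methyl member, -0.15 e, and the charge on O9 at the transition state of the methyl member, -0.49 e, is more negative than that at the transition state of the methoxycarbonyl member, -0.46 e.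

Where does the step end for each member? The reaction energy in electronic energy between the separate, relaxed molecules of the two sides at ωB97M-V/def2-TZVP//B3LYP-D3(BJ)/def2-SVP in the gas phase for the methyl member, -22.0 kcal/mol, is lower than that for the methoxycarbonyl member, -20.7 kcal/mol.

One more look at the two barriers closes the board: the barrier in electronic energy above the separated molecules at B3LYP-D3(BJ)/def2-SVP in the gas phase for the methyl member, 5.6 kcal/mol, is lower than that for the methoxycarbonyl member, 8.8 kcal/mol.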